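`C[C:4](=[CH2:2])[CH2:3][S@@:6](C)=[O:9]`

C2-O9 is the bond to be made and C3-S6 the bond to be broken in this reaction: `C[C:4](=[CH2:2])[CH2:3][S@@:6](C)=[O:9]>>C[C:4]([CH2:2][O:9][S:6]C)=[CH2:3]`. As drawn, from left to right, this step is a [2,3]-sigmatropic rearrangement of an allylic sulfoxide or selenoxide (the Mislow-Evans type).

What is the reactant? `[CH2:2]=[C:4](C)[CH2:3][S@@:6](C)=[O:9]` is a sulfoxide. S6 bears a methyl group, the oxygen O9 and the methylene carbon C3. C3 is joined to C4, and C4 carries a methyl group and a double bond to the terminal methylene carbon C2. The sulfur is drawn as a stereocentre, the one stereocentre in the molecule.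

Which atoms take part? There are five: O9, S6, C3, C4 and C2, linked in that order as an open chain. O9 and C2 are its two ends, and they are the pair that becomes joined. The methyl groups on S6 and C4 stay in place, and their bonds are untouched.

What happens along the chain? C3-S6 breaks, and C2-O9 forms. C2-C4 drops to a single bond, C4-C3 rises to a double bond, and S6-O9 drops to a single bond. At the saddle point the reacting atoms form a ring of five atoms.

What is new in the product? `[CH2:3]=[C:4](C)[CH2:2][O:9][S:6]C` is a sulfenate ester, drawn with no stereocentre. Its oxygen O9 now links C2 to S6, and S6 bears just O9 and its methyl group. The alkene now ends at C3, which has become the terminal methylene carbon.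

On geometries from B3LYP-D3(BJ)/def2-SVP throughout: electronic energies in the gas phase, with barriers from the reactant at its lowest located minimum. Between B3LYP/def2-SVP and B3LYP-D3(BJ)/def2-SVP this step's barrier moves by -0.8 kcal/mol: from 16.0 kcal/mol to 15.2 kcal/mol. Among the 99 steps of its class computed alike the median move is -0.8 kcal/mol; between -1.5 kcal/mol and +0.1 kcal/mol lie eight of ten: this step lies inside that span. What to allow for on a next step of this class computed alike: 0.9 kcal/mol around the barrier at B3LYP/def2-SVP with the class's median added, as in eight of ten or more of these steps. For this step the sum is 15.2 kcal/mol and the barrier at B3LYP-D3(BJ)/def2-SVP 15.2 kcal/mol: 0.0 kcal/mol apart, within the allowance; taken as it is, the barrier at B3LYP/def2-SVP misses that at B3LYP-D3(BJ)/def2-SVP by 0.8 kcal/mol; this step is itself among the 99 steps counted. On the same geometries the more reliable ωB97M-V/def2-TZVP gives this step a barrier of 28.7 kcal/mol.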